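The forecaster could see the two reactants, `C[NH:6][C:1]#N` and `C[O:3][CH2:9]C`, and the two products, `C[NH:6][CH2:9]C` and `C[O:3][C:1]#N`. It was also told which bonds change. It could see no number of any kind: no energy, no length, no bond order.

The drawings themselves say this. In the reactants N6 carries a methyl group, a hydrogen and the cyano carbon C1, and O3 sits between a methyl group and the methylene carbon C9 of an ethyl group. In the products N6 is bonded to C9 and O3 is bonded to C1. Two bonds are new: C9-N6 forms and O3-C1 forms. Two bonds are given up: C9-O3 breaks and N6-C1 breaks. No atom is added or removed, and the four reacting atoms make a ring of four at the transition state.

The forecaster reasoned that a swap of two single bonds inside so small a ring should be costly. It argued that the saturated carbon would have to take on nitrogen while oxygen was still attached to it. It thought that the linear cyano carbon would be unwilling to bend as it changed hands between the two heteroatoms. The forecaster judged that the two methyl groups would offer no real help. With no metal and no polar surroundings to assist, the barrier was expected to be very high.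

On the look of the transition state, the forecaster reasoned that the cyano group should be less well off on oxygen than on nitrogen, and that the bond given up at C9 should be stronger than the one gained there. The product pair was therefore expected to lie somewhat above the reactants. The forecaster concluded that the transition state should then look like the products, which is to say late. It expected the ether bond at C9 to be well stretched there. It expected the new bond from oxygen to the cyano carbon to be fairly short, since in the forecaster's view the oxygen would have to be well engaged with that carbon before the ether bond could let go.

The energies are electronic energies at B3LYP-D3/TZVP in the gas phase, each side as the set optimised it, each molecule on its own: the energies and the saddle point come from the RGD1 data set, which assigned the saddle point to this reaction with a trained classifier and reports no path followed from it at a DFT level. Ours are the bond orders (Wiberg, IAO basis) and the IAO charges, at B3LYP-D3(BJ)/def2-SVP on the set's geometries.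

The geometry of the four-membered ring comes first. The calculation gives 2.21 Å for C9-N6 and 1.99 Å for O3-C1 and 2.32 Å for C9-O3 and 1.39 Å for N6-C1 at the transition state. The bond orders on the same geometry put numbers on how much bonding is present at each edge of the ring. For the two new bonds, the bond order of C9-N6 at the transition state, 0.34, is larger than that of O3-C1, 0.27. For the two old ones, the bond order of N6-C1 at the transition state, 1.05, is larger than that of C9-O3, 0.34.

Each bond can also be described by its share of the change between the reactant picture and the product picture. On the ether bond and the cyanamide bond: C9-O3 has made 65% of its change in bond order at the transition state, and N6-C1 has made 14% of its change in bond order. On the two bonds at oxygen: at the transition state, O3-C1 is less advanced than C9-O3. The forecaster's guess that the oxygen would be well engaged with the cyano carbon before the ether bond let go does not hold. Over the whole ring, the four forming and breaking bonds have made 34% of their change in bond order on average at the transition state.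

The charges at the two heteroatom corners of the ring are O3 with a charge of -0.57 e and N6 with a charge of -0.24 e.

Now the energies. For the forward direction the calculation gives a barrier of 82.4 kcal/mol above the separate reactants. Between the two sides it gives a reaction energy that comes to 9.2 kcal/mol. For the way back it gives a reverse barrier of 73.2 kcal/mol above the separate products.

That leaves the four items the forecaster committed to. On the height of the climb: the blind forecast of 55.0 kcal/mol for the barrier came out 27.4 kcal/mol too low. On the new bond at oxygen: the blind forecast of 1.85 Å for O3-C1 at the transition state came out 0.14 Å too short, which counts as a hit. On the ether bond: the forecast of 2.05 Å for C9-O3 came out 0.27 Å too short. On the character of the saddle point: the blind forecast that the transition state would be late does not hold: this is an early transition state.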